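`COc1cccc([C:1]#[N+:9][O-:5])c1.[CH:4]#[CH:2]`

Start with what sits on the reacting atoms. C1, the carbon end of the nitrile oxide, carries a benzene ring with a methoxy group meta to it. N9 stands between C1 and O5, with a formal positive charge on N9 and a formal negative charge on O5. The other partner is plain acetylene, with one hydrogen each on C4 and C2 and no other group. The reaction as drawn is `COc1cccc([C:1]#[N+:9][O-:5])c1.[CH:4]#[CH:2]>>COc1cccc(-[c:1]2[n:9][o:5][cH:2][cH:4]2)c1`. As drawn, from left to right, this step is a 1,3-dipolar cycloaddition of a nitrile oxide to an alkyne. Two bonds form, C1-C4 and O5-C2. The new ring of the product has five members.

The forecaster reasoned that the methoxy group would exert little influence on C1 from its meta position. The forecaster judged that the dipole would behave as an ordinary aryl nitrile oxide. It expected no especially strong interaction with acetylene in either direction. It thought the aryl group would lose some of its conjugation with C1 on the way to the saddle point, and it reasoned that this would raise the barrier a little. For the overall change, the forecaster argued that two pi bonds would be converted into two sigma bonds. It expected the high-energy dipole to be consumed and the new ring to be conjugated with the aryl group, so the step should run strongly downhill.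

Now for the climb itself. The level is ωB97M-V/def2-TZVP//B3LYP-D3(BJ)/def2-SVP in the gas phase, the energies are given in electronic energy and a barrier is counted from the separated molecules, unless something else is named. The step faces a barrier that comes to 14.3 kcal/mol in electronic energy above the separated molecules at ωB97M-V/def2-TZVP//B3LYP-D3(BJ)/def2-SVP in the gas phase. The blind forecast of 13.0 kcal/mol for the barrier in electronic energy above the separated molecules at ωB97M-V/def2-TZVP//B3LYP-D3(BJ)/def2-SVP in the gas phase was 1.3 kcal/mol too low, which counts as a hit.

Zero-point energy comes in next, and the step then shows a barrier that comes to 15.1 kcal/mol in electronic energy with zero-point energy above the separated molecules at ωB97M-V/def2-TZVP//B3LYP-D3(BJ)/def2-SVP in the gas phase. Enthalpy gives a barrier that comes to 14.3 kcal/mol in enthalpy above the separated molecules at ωB97M-V/def2-TZVP//B3LYP-D3(BJ)/def2-SVP in the gas phase.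

The free energy of activation is the free-energy difference between the saddle point and the separated molecules, the quantity that governs the rate of the step. The harmonic treatment gives a barrier that comes to 24.9 kcal/mol in free energy (harmonic, 1 atm) above the separated molecules at ωB97M-V/def2-TZVP//B3LYP-D3(BJ)/def2-SVP in the gas phase. Handling the low modes brings a barrier that comes to 25.3 kcal/mol in free energy (low modes after Grimme, 1 atm) above the separated molecules at ωB97M-V/def2-TZVP//B3LYP-D3(BJ)/def2-SVP in the gas phase. The standard state comes next, and the harmonic route shows a barrier that comes to 23.1 kcal/mol in free energy (harmonic, 1 M) above the separated molecules at ωB97M-V/def2-TZVP//B3LYP-D3(BJ)/def2-SVP in the gas phase. The low-mode route shows a barrier that comes to 23.4 kcal/mol in free energy (low modes after Grimme, 1 M) above the separated molecules at ωB97M-V/def2-TZVP//B3LYP-D3(BJ)/def2-SVP in the gas phase.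

That leaves where the step leads. The overall balance stands at a -85.4 kcal/mol reaction energy in electronic energy between the separate, relaxed molecules of the two sides at ωB97M-V/def2-TZVP//B3LYP-D3(BJ)/def2-SVP in the gas phase. The blind forecast of -70.0 kcal/mol for the reaction energy in electronic energy between the separate, relaxed molecules of the two sides at ωB97M-V/def2-TZVP//B3LYP-D3(BJ)/def2-SVP in the gas phase was 15.4 kcal/mol too high. The path shows a -81.4 kcal/mol reaction energy in electronic energy between the minima at the two ends of the path at ωB97M-V/def2-TZVP//B3LYP-D3(BJ)/def2-SVP in the gas phase. The same path also has a -77.3 kcal/mol reaction energy in electronic energy between the minima at the two ends of the path at B3LYP-D3(BJ)/def2-SVP in the gas phase.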